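`O=[S:7]1(=O)[CH2:1][CH:2]=[C:4](c2ccncc2)[CH2:6]1`

The starting material is a five-membered ring of one sulfur and four carbon atoms. S7 carries two oxygen atoms as a sulfonyl group and is bonded to two methylene carbons, C1 and C6. C4 carries a six-membered ring of five carbons and one nitrogen, joined through the ring carbon opposite that nitrogen, and the nitrogen itself stands apart from every bond that changes. C2 carries one hydrogen and is joined to C4 by the only carbon-carbon double bond of the sulfur-containing ring. The two methylene carbons differ in their neighbours: C1 is bonded to C2, which bears hydrogen, and C6 is bonded to C4, which bears the six-membered ring.

The reaction as drawn is `O=[S:7]1(=O)[CH2:1][CH:2]=[C:4](c2ccncc2)[CH2:6]1>>O=[S:7]=O.c1cc([C:4]([CH:2]=[CH2:1])=[CH2:6])ccn1`.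

Read from left to right, the drawing takes the ring apart at sulfur. C1-S7 breaks and C6-S7 breaks, and S7 leaves with its two oxygen atoms as sulfur dioxide. With both of sulfur's bonds to carbon gone, the ring is open and the four carbons remain as one chain in the order C1, C2, C4, C6. Within that chain, C1-C2 rises to a double bond, C4-C6 rises to a double bond, and C2-C4 drops to a single bond. The product is thus a diene with methylene ends at C1 and C6, and the six-membered ring stands on the inner carbon C4. No new bond appears between atoms that were apart in the reactant: the two bonds to sulfur are the only ones lost, and each other change is a change of order. The six-membered ring and the two sulfur-oxygen double bonds stay as drawn. The drawn structures leave open how far each of these changes has gone at the saddle point.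

No structure was relaxed in a solvent: each number there rests on single points at the gas-phase geometries and is set against the gas phase; energies are electronic, at B3LYP-D3(BJ)/def2-SVP, the barrier counted from the minimum at the reactant end of the path; 0.5 kcal/mol or less counts as about the same. The calculation finds a barrier of 19.8 kcal/mol in the gas phase for this loss of sulfur dioxide. In the conductor-like model acetonitrile raises the barrier by 1.9 kcal/mol and toluene raises it by 1.1 kcal/mol. In SMD acetonitrile raises the barrier by 2.2 kcal/mol and toluene raises it by 1.3 kcal/mol. For each solvent the two continuum models, the conductor-like one and SMD, give barriers within 0.5 kcal/mol of each other. The charges are IAO charges. The labelled atoms are the sulfur S7 and the ring carbons C1, C2, C4 and C6 as drawn in the reactant; at them C1-S7 and C6-S7 break, C1-C2 and C4-C6 rise to double bonds, and C2-C4 drops to a single bond. At the transition state the labelled atoms bear 0.60 e less charge, signs aside, than at the reactant end of the path. In every 100 steps computed alike whose labelled atoms bear over 0.10 e less charge, signs aside, at the transition state, acetonitrile in the conductor-like model lowers the barrier in 31, raises it in 33 and leaves it about the same in 36: this step belongs to the 33 with the higher barrier; in SMD acetonitrile raises this step's barrier. This step's gas-phase barrier is better taken from ωB97M-V/def2-TZVP, which on the same geometries gives 33.7 kcal/mol.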